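`C[n:6]1[n:8][n:5][c:1](C2CCC2)[n:9]1`

A methyl group on N6 and a cyclobutyl group on C1 are the two substituents of the ring in `C[n:6]1[n:8][n:5][c:1](C2CCC2)[n:9]1>>C[N-:6][N+:9]#[C:1]C1CCC1.[N:8]#[N:5]`. The step drawn here, read from left to right, is a loss of dinitrogen from a 2-substituted tetrazole to a nitrile imine. The five-membered ring holds four nitrogen atoms and one carbon, joined in the order N6, N8, N5, C1, N9 and back to N6. N8 and N5 are neighbours that bear no substituent and stand between the two substituted ring atoms; N9, also free of a substituent, links C1 and N6 on the opposite side. C1-N5 breaks, and N6-N8 breaks in the same step. N8 and N5 make up the dinitrogen, drawn with a triple bond between them. The organic product is an open chain built on three atoms, N6, N9 and C1, with the methyl group at one end and the cyclobutyl group at the other. In that chain N6 bears a negative formal charge, N9 bears a positive formal charge, and C1-N9 is drawn as a triple bond. Each barrier stands above the reactant at its lowest located minimum; the structures are the gas-phase ones throughout, and a solvent model is laid on them in single-point calculations; every barrier here is an electronic energy at B3LYP-D3(BJ)/def2-SVP. This step's barrier is 44.1 kcal/mol in the gas phase and 45.7 kcal/mol in a conductor-like polarizable continuum model of toluene: a change of +1.6 kcal/mol. In the class as counted, 274 steps, eight of ten shifts lie from +0.6 kcal/mol to +2.0 kcal/mol, around a median of +1.7 kcal/mol; this step belongs to those counted and lies within that span. With a further step of the class in view, add 1.7 kcal/mol to the value in the gas phase, and the result estimates that step's barrier in the conductor-like model of toluene, the margin being 1.1 kcal/mol, the farthest that the span runs from its median; the margin speaks of the shift alone and leaves open whether the continuum model is right; the margin of this class is larger than half of its median shift (1.1 kcal/mol against 1.7 kcal/mol): in eight of ten counted steps the barrier shifts the same way, by +0.6 kcal/mol at one end and +2.0 kcal/mol at the other. Taking this step as the case, 44.1 kcal/mol plus 1.7 kcal/mol is 45.8 kcal/mol, beside 45.7 kcal/mol computed in the conductor-like model of toluene, a distance of 0.1 kcal/mol, inside the margin; the barrier in the gas phase, left as it is, lies 1.6 kcal/mol from the value computed in the conductor-like model of toluene.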